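`[Pd:5](<-[P:1](C1CCCCC1)(c1ccccc1-c1c(cccc1OC)OC)C1CCCCC1)([Br:2])[CH2:6][CH2:3]c1nc(nc(Nc2ccc([N+]([O-])=O)cc2)n1)Cl`

A: The organic partner is an alkyl chain on palladium: C6 is bonded to Pd5 and to C3, and C3 carries H3 and a triazine ring. That ring also bears a chlorine and a nitrophenylamino group, whose nitro group stands opposite the amino nitrogen on its benzene ring.

B: Draw the step for me.

A: `[Pd:5](<-[P:1](C1CCCCC1)(c1ccccc1-c1c(cccc1OC)OC)C1CCCCC1)([Br:2])[CH2:6][CH2:3]c1nc(nc(Nc2ccc([N+]([O-])=O)cc2)n1)Cl>>[PdH:5]<-1(<-[CH:3](c2nc(Cl)nc(n2)Nc2ccc([N+](=O)[O-])cc2)=[CH2:6]1)(<-[P:1](C1CCCCC1)(C1CCCCC1)c1ccccc1-c1c(OC)cccc1OC)[Br:2]`

B: What kind of step is it?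

A: The change drawn is a beta-hydride elimination at palladium.

B: Where do the energies and geometries come from?

A: Both geometries and energies were taken from OrbMol v2, a neural network potential.

B: Which bonds change, and how do I read the drawing?

A: In the drawing Pd5-H3 forms while C3-H3 breaks; C3 joins Pd5 as part of the bound alkene. Arrows in the drawing mark ligand atoms that lend electrons to the metal, and arrows from neighbouring carbons stand together for one side-on hold.

B: What sits on the metal?

A: The ligands of Pd5 at the start include a dimethoxybiphenylyl dicyclohexylphosphine and bromide. Though it is not drawn, at the start H3 and C3 are already held by Pd5, an agostic contact.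

B: How are the ligands arranged around Pd5?

A: At the start C6 stands across Pd5 from P1, at the end the former H3 from Br2, and no rearranged form was examined.

B: What did the forecast say?

A: The forecaster saw the drawing, the kind of step and a note on the starting form, and no number. The forecaster reasoned that the start was already far along the path, with C3-H3 stretched toward the open site on Pd5, and that only a short slide of H3 onto the metal and a turn of C3 toward a side-on alkene remained, which promised a small barrier. The phosphine on P1 was taken to keep the metal short of ligands, though it added some crowding as the triazine ring swung toward Pd5, and bromide was counted as a modest donor that helped the metal hold a hydride. The electron-poor triazine ring was judged to make H3 less hydridic and to raise the cost of the transfer a little, while also making the alkene a better acceptor of electrons from the metal. The end was pictured as a crowded hydride that gave up the agostic contact and the strong bond from palladium to carbon in exchange for a bond to hydrogen and a held alkene, and the forecaster placed it slightly uphill. From a mildly uphill step the forecaster concluded that the saddle point came late, with H3 almost at its final distance from Pd5 and C3-H3 well broken.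

B: What did the calculation find for the hydrogen?

A: At the start C3-H3 is 1.22 Å, at the transition state 1.60 Å. Pd5-H3 is 1.56 Å at the transition state and 1.52 Å at the end.

B: How did the forecast do on those distances?

A: The guess of 1.55 Å for C3-H3 at the transition state ended up 0.05 Å too short. On Pd5-H3 at the saddle point the forecaster gave 1.60 Å, which is 0.04 Å too long.

B: What do the other atoms around the metal do along the path?

A: Pd5-C3 is 2.28 Å at the start and 2.22 Å in the transition state. Pd5-C6 runs from 2.01 Å at the start to 2.13 Å at the saddle point and to 2.32 Å at the end. C6-C3 runs from 1.47 Å at the start to 1.40 Å at the transition state and to 1.36 Å at the end. Pd5-P1 is 2.41 Å at the start, 2.34 Å at the saddle point and 2.28 Å at the end. Pd5-Br2 is 2.45 Å at the start, 2.50 Å at the transition state and 2.55 Å at the end. The angle P1-Pd5-H3 is 85° in the transition state and 74° at the end.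

B: What level do the energies stand on?

A: OrbMol v2 imitates ωB97M-V/def2-TZVPD, and a small network taught at this level on similar steps corrected its electronic energies.

B: And the scale?

A: Barriers count from the starting minimum, as gas-phase electronic energy. The step makes a climb of 1.6 kcal/mol to the saddle point. One initial conformer underlies the barrier.

B: How did the forecast do on the barrier?

A: The guess for the barrier, 5.5 kcal/mol, came out 3.9 kcal/mol too high.

B: And on the end of the step?

A: The end lies 3.8 kcal/mol below the start. For end minus start the guess came to 3.5 kcal/mol, 7.3 kcal/mol too high.

B: What limits do these energies carry?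

A: In one direction, forward or back, the barrier is near the error of the method. The electronic energies contain no zero-point energy, and a hydrogen moves in this step.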